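`CCC[C:8]#[N+:3][S-:9].CC(C)(C)[C:6]#[CH:1]>>CCC[c:8]1[n:3][s:9][cH:1][c:6]1C(C)(C)C`

`C[C:8]#[N+:3][S-:9].CC(C)(C)[C:6]#[CH:1]>>CC(C)(C)[c:6]1[c:8](C)[n:3][s:9][cH:1]1`

The pair shown is made of two reactions of a single class: from left to right as drawn, a 1,3-dipolar cycloaddition of a nitrile sulfide to an alkyne each time.

The single change between the two structures is the group on C8: a propyl group in the propyl member, a methyl group in the methyl member. On the left-hand side of each member stand two molecules. One is the nitrile sulfide, a chain of C8, N3 and S9 with the triple bond C8-N3, a positive formal charge on N3 and a negative one on S9. The other is the alkyne, with the triple bond C6-C1, a tert-butyl group on C6 and a hydrogen on C1. The right-hand side of each member is one molecule with a five-membered ring and no formal charges. The ring atoms, in sequence, are C8, N3, S9, C1 and C6. Two bonds are new there: C8-C6 and S9-C1. No link between two atoms is gone, but C8-N3 and C6-C1, triple on the left-hand side, are ring bonds on the right-hand side. The changed group sits directly on C8, an atom whose bonds change, on both sides. On the left-hand side C8 carries it at the end of the chain; on the right-hand side C8 carries it as a ring atom between N3 and C6.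

Reactants and products keep the structures optimised at B3LYP-D3(BJ)/def2-SVP, at whichever level their energy is computed; gas phase and electronic energy are common to the four reaction energies; lower means further towards the negative; at 1.0 kcal/mol or less apart, two reaction energies are too close to call; one definition serves both members: right-hand side less left-hand side, taken between the separate, relaxed molecules of the two sides.

At B3LYP/def2-SVP, -66.4 kcal/mol is computed as the reaction energy of the propyl member, -67.5 kcal/mol as that of the methyl member; the methyl member's reaction energy is the lower of the two, by 1.1 kcal/mol.

The propyl member's reaction energy at B3LYP-D3(BJ)/def2-SVP amounts to -76.4 kcal/mol, the methyl member's to -76.7 kcal/mol, 0.3 kcal/mol from each other: no lower member is named.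

The difference, the methyl member's reaction energy less the propyl member's, is what a formal exchange would cost or give: the methyl member's reaction forwards together with the propyl member's backwards.

On going from B3LYP/def2-SVP to B3LYP-D3(BJ)/def2-SVP the reaction energy of the propyl member shifts by -10.0 kcal/mol, the one of the methyl member by -9.2 kcal/mol; that takes the difference from -1.1 kcal/mol to -0.3 kcal/mol: a change of 0.8 kcal/mol.

In this class, where 363 pairs of 281 reactions are counted, signs aside, the median is 8.2 kcal/mol for a reaction energy's shift and 0.3 kcal/mol for a difference's change, and 0.9 kcal/mol bounds the change in eight pairs out of ten; a lower member is named at B3LYP/def2-SVP in 216 pairs; at B3LYP-D3(BJ)/def2-SVP that member stays lower in 176, gives way in none, and the call is too close in 40; this pair was itself counted.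

If a further pair from the class is to be judged, estimate the difference at B3LYP-D3(BJ)/def2-SVP by the one at B3LYP/def2-SVP; eight times out of ten the two lie within 0.9 kcal/mol; of the 216 ranked pairs the ranking survives in 176; the 0.3 kcal/mol of a difference compares with 8.2 kcal/mol for a reaction energy on its own: at least double; agreement between the two settings is counted; the accuracy of either level is a separate matter.

The rule, applied to this pair, misses by 0.8 kcal/mol, within the 0.9 kcal/mol allowed; the ranking that can be given at B3LYP/def2-SVP, with the methyl member lower, is too close to call at B3LYP-D3(BJ)/def2-SVP.

How often such an estimate holds was counted on some computed cases of the class; for further cases it may hold less often.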